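One group differs between these two reactions: the nitrile oxide `C[C:4]#[N+:6][O-:1]` carries a methyl group on C4, and `[O-][N+]#CC(F)(F)F` carries a trifluoromethyl group there. The partner in both is `CC(=O)N=C=O`. Drawn with its labels, the trifluoromethyl member runs `FC(F)(F)[C:4]#[N+:6][O-:1].CC(=O)[N:3]=[C:8]=O>>CC(=O)[n:3]1[c:4](C(F)(F)F)[n:6][o:1][c:8]1=O`. The methyl member is the same drawing with a methyl group on C4. In each, C4 bonds to N3 and O1 bonds to C8, two new bonds on the way to a five-membered ring. The changed group sits directly on C4, an atom that gains a bond. O1, the other atom of the nitrile oxide that gains a bond, stands two bonds away from C4, through N6.

A chemist reading these drawings has three questions. How high is the barrier with each group? Does the swap at C4 show up only in C4-N3, or also in O1-C8 at the other end of the nitrile oxide? And what happens to the charges on the reacting atoms?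

Unless something else is named, an energy here is an electronic energy at ωB97M-V/def2-TZVP on geometries from B3LYP-D3(BJ)/def2-SVP in the gas phase and a barrier is counted from the separated molecules. In the calculation, going from the methyl member to the trifluoromethyl member raises the barrier in electronic energy above the separated molecules at ωB97M-V/def2-TZVP//B3LYP-D3(BJ)/def2-SVP in the gas phase by 7.0 kcal/mol, from 14.8 kcal/mol to 21.8 kcal/mol.

Now to the two transition states, each with the reacting atoms in a ring of five atoms. Bond orders are Wiberg bond orders in the IAO basis and charges are IAO charges, at B3LYP-D3(BJ)/def2-SVP. How far along is the step at that point? The transition state is early in both members.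

For the bond at the changed carbon, C4-N3 at the transition state of the methyl member, 2.24 Å, is longer than that bond at the transition state of the trifluoromethyl member, 2.11 Å. At the other end of the nitrile oxide, O1-C8 at the transition state of the methyl member, 1.93 Å, is shorter than that bond at the transition state of the trifluoromethyl member, 2.13 Å. Within the trifluoromethyl structure, C4-N3 and O1-C8 are about equally far along at the transition state of the trifluoromethyl member.

C4 itself carries the changed group, and in the computed structures the charge on C4 at the transition state of the trifluoromethyl member, 0.06 e, is more negative than that at the transition state of the methyl member, 0.19 e. On the partner's side of that bond, the charge on N3 at the transition state of the trifluoromethyl member, -0.32 e, is more positive than that at the transition state of the methyl member, -0.37 e. At the other pair of reacting atoms, the two members are about the same in the charge on O1 and the charge on C8, all at the transition state.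

The step ends at `CC(=O)n1c(C)noc1=O` and `CC(=O)n1c(C(F)(F)F)noc1=O`, and for these the reaction energy in electronic energy between the separate, relaxed molecules of the two sides at ωB97M-V/def2-TZVP//B3LYP-D3(BJ)/def2-SVP in the gas phase for the methyl member, -57.4 kcal/mol, is lower than that for the trifluoromethyl member, -55.1 kcal/mol.

Which of the distances at the transition state goes along with the barrier in this pair?

In this pair the lower barrier in electronic energy above the separated molecules at ωB97M-V/def2-TZVP//B3LYP-D3(BJ)/def2-SVP in the gas phase goes with the shorter O1-C8 distance at the transition state.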